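In the four-membered lactone `O=C(C(F)(F)F)[C@:2]1(C(F)(F)F)[CH2:3][C:9](=O)[O:5]1`, the ring carbon C2 is quaternary: besides the ring oxygen O5 and the methylene carbon C3, it carries a trifluoromethyl group and a trifluoroacetyl group. C3 bears two hydrogens and links C2 to the lactone carbonyl carbon C9, and C9 closes the ring through O5. With four different groups on it, C2 is a stereocentre. The step as drawn is `O=C(C(F)(F)F)[C@:2]1(C(F)(F)F)[CH2:3][C:9](=O)[O:5]1>>O=[C:9]=[O:5].O=C(C(F)(F)F)[C:2](C(F)(F)F)=[CH2:3]`. Comparing the two sides, the substituents pass through intact: the trifluoroacetyl group and the trifluoromethyl group remain on C2, and both hydrogens remain on C3. What changes lies in the ring, whose four bonds are C3-C9, C2-O5, C3-C2 and O5-C9. Which of them must go? Carbon dioxide, `O=[C:9]=[O:5]`, contains C9, O5 and the exocyclic carbonyl oxygen, and the alkene `[CH2:3]=[C:2](C(=O)C(F)(F)F)C(F)(F)F` contains C2 and C3, so each product takes one side of the ring. C3-C9 breaks and C2-O5 breaks, and these two bonds lie opposite each other in the ring. No bond forms between atoms that were apart in the lactone. C3-C2 rises to a double bond, and O5-C9 rises to a double bond, so C9 then carries two double bonds to oxygen. C2 ends as an alkene carbon with no stereocentre left, and the new double bond stands directly next to the ketone carbonyl of the trifluoroacetyl group, so the organic product is an enone. How high is the barrier to this cleavage of the ring? Each number in a solvent rests on single points at the gas-phase geometries, in electronic energy at B3LYP-D3(BJ)/def2-SVP, and is set against the gas phase; the barrier is counted from the minimum at the reactant end of the path; up to 0.5 kcal/mol counts as about the same. The calculation gives a barrier of 41.2 kcal/mol in the gas phase. In the transition state of this step, the carbonyl of the trifluoroacetyl group lies s-trans to the forming C3-C2 double bond. With the conductor-like model, acetonitrile raises the barrier by 0.8 kcal/mol; toluene raises it by 0.5 kcal/mol: the second counts as about the same as in the gas phase. With SMD, acetonitrile raises the barrier by 1.0 kcal/mol; toluene raises it by 0.4 kcal/mol: the second counts as about the same as in the gas phase. Which of the two continuum models is used, the conductor-like one or SMD, moves the barrier by no more than 0.5 kcal/mol for either solvent. Charges are IAO charges. The labelled atoms are the ring carbons C2 and C3, the lactone carbonyl carbon C9 and the ring oxygen O5: at them C3-C9 and C2-O5 break, and C3-C2 and O5-C9 each rise to a double bond. The labelled atoms bear 0.22 e more charge, whatever its sign, at the transition state than at the reactant end of the path. Of every 100 steps computed alike whose labelled atoms bear over 0.10 e more charge, signs aside, at the transition state, acetonitrile in the conductor-like model lowers the barrier in 64, leaves it about the same in 21 and raises it in 15: this step is one of the 15 with the higher barrier; in SMD acetonitrile raises this step's barrier.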